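Problem. The reactant `[H]/N=C(/OC)N(N)O` gives two molecules in a single step, `[H]/N=[C:6](/[O:8][CH3:4])[N:2](N)O>>N[N:2](O)[CH3:4].N=[C:6]=[O:8]`. How high is the barrier of this step, and where does its transition state stand between the two sides? On the convention of the answer: the level is B3LYP-D3/TZVP in the gas phase and the energies are given in electronic energy, unless something else is named; a barrier is counted from the reactant as the data set optimised it on its own. Bond orders and charges are ours, at B3LYP-D3(BJ)/def2-SVP on the geometries of the RGD1 data set; the energies are that set's own, at B3LYP-D3/TZVP; the set assigned the saddle point to this reaction with a trained classifier, and it reports no path followed from it at a DFT level.

Solution. The drawn structures fix the bookkeeping. In the reactant the methyl carbon C4 is bonded to O8, O8 is bonded to C6, and C6 is bonded to N2, the nitrogen that bears an amino and a hydroxy group. In the products C4 is bonded to N2, and the second molecule keeps the imine nitrogen, C6 and O8. So C4-N2 forms, C4-O8 breaks and N2-C6 breaks, and C6-O8 rises to a double bond. The four reacting atoms C4, O8, C6 and N2 form a ring of four atoms at the transition state. A solver has three questions to settle: what the methyl transfer costs, what the ring looks like at the saddle point, and what the fragmentation returns.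

The forecaster reasoned that a saturated carbon bridging two heteroatoms in so small a ring would meet N2 at a poor angle for attack on its back side. It thought that the nucleophilic character of N2 should help the transfer, and that the stabilised cumulated fragment would pull the transition state down somewhat. The forecaster judged that the intrinsic cost of the four-centre arrangement should outweigh these aids. For the geometry, the forecaster pictured the methyl group about equally shared between O8 and N2, with the bond to oxygen expected to be clearly stretched. The bond from N2 to C6 should, in the forecaster's view, also be considerably elongated, though somewhat less than the bond to oxygen.

For the cost of the step the calculation gives a barrier of 60.3 kcal/mol in electronic energy at B3LYP-D3/TZVP in the gas phase (above the reactant as the data set optimised it on its own). On the height: the blind forecast of 52.0 kcal/mol for the barrier in electronic energy at B3LYP-D3/TZVP in the gas phase (above the reactant as the data set optimised it on its own) came out 8.3 kcal/mol too low.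

The geometry comes next. The saddle point of the calculation shows lengths of 2.14 Å for C4-N2 and 2.11 Å for C4-O8 and 1.53 Å for N2-C6 at the transition state. On the bond from methyl to oxygen: the forecast of 2.05 Å for C4-O8 came out 0.06 Å too short, which counts as a hit. On the bond that splits the molecule: the forecast of 1.95 Å for N2-C6 came out 0.42 Å too long.

How far each bond has changed is a matter of bond orders, and here by bond order is meant the Wiberg bond order in the IAO basis, by charge the IAO charge, at B3LYP-D3(BJ)/def2-SVP on the data set's geometries. The calculation finds a C4-N2 bond order of 0.41 at the transition state and a C4-O8 bond order of 0.39. For the two breaking bonds, the bond order of N2-C6 at the transition state, 0.80, is larger than that of C4-O8, 0.39. The remaining ring bond shows a C6-O8 bond order of 1.34 at the transition state. As shares of the whole change: C4-N2 has made 40% of its change in bond order, C4-O8 has made 58% of its change in bond order, and N2-C6 has made 26% of its change in bond order. Among the bonds to the methyl carbon, at the transition state, C4-N2 is less advanced than C4-O8. Over all three, on average the three forming and breaking bonds stand at 41% of their change in bond order at the transition state, and the saddle point is central. The calculation also assigns a synchronicity of 0.79 at the transition state.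

The last question is the balance between the two sides. The calculation gives a reaction energy of -13.7 kcal/mol in electronic energy at B3LYP-D3/TZVP in the gas phase (between the molecules of the two sides, each as the data set optimised it on its own). For the back reaction, in which the two products rebuild the reactant, it gives a reverse barrier of 74.1 kcal/mol in electronic energy at B3LYP-D3/TZVP in the gas phase (above the separate products, each as the data set optimised it on its own).

The answer: a barrier of 60.3 kcal/mol in electronic energy at B3LYP-D3/TZVP in the gas phase (above the reactant as the data set optimised it on its own); a central transition state.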